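Let us start at the board with the groups around the reacting atoms, as drawn in `c12c(cc(C)c([C@H](C)CC/[CH:1]=[N:9]\c3ccc(cc3)F)c1)c(C)co2.C1C[N:2]([C@@H](C1)[C:6](=O)[OH:11])[C:4]1=[CH:5]COCC1>>c1c([NH:9][C@H:1](CC[C@H](c2cc3occ(C)c3cc2C)C)[C@H:5]2COCC/[C:4]2=[N+:2]2/[C@H]([C:6]([O-:11])=O)CCC2)ccc(F)c1`. In the substrate, C1 is the imine carbon; it carries one hydrogen and an alkyl chain, and N9 at its other side carries a fluorophenyl group. The double bond of the pyranone proline enamine lies in a six-membered ring that holds one oxygen atom. In that double bond, C5 carries one hydrogen, and C4 carries N2, the nitrogen of the proline ring. Next to N2 in that second ring sits a carbon bearing the carboxylic acid group, with H11 on O11.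

We can list what has to change. Two bonds must form, C1-C5 and N9-H11, and one must break, H11-O11. In the product as drawn, N2-C4 turns into a double bond, C4-C5 and C1-N9 each drop to a single bond, N2 bears a positive charge and O11 a negative one. In kind, the step is an addition of a proline enamine to an imine.

Now let us follow the forecaster, who saw only these structures. The forecaster reasoned that N9 would grow more basic as C1 came under attack, so the proton should be mostly transferred at the transition state. N9-H11 should be somewhat stretched there, with H11 shared with O11. The forecaster expected C1-C5 to be long but well engaged. The forecaster reasoned that the barrier would mainly reflect lost conjugation, the ordering of a ring-like array and charge separation.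

So we turn to the saddle point itself. The optimised structure has C1-C5 at 2.22 Å and N9-H11 at 1.04 Å and H11-O11 at 1.72 Å at the transition state. For the carbon-carbon contact, the guess of 2.08 Å for C1-C5 turned out 0.14 Å too short. The forecast of 1.14 Å for N9-H11 lay 0.10 Å too long. Beside these lengths we can set H11-O11 measuring 0.98 Å in the path's first minimum, N9-H11 measuring 1.01 Å at the product end and C1-C5 measuring 1.58 Å at the end of the path.

Let us add a second measure to the lengths. Bond orders are Wiberg values, computed with GFN2-xTB. The three bonds that form or break carry a bond order of 0.36 for C1-C5 at the saddle point, a bond order of 0.82 for N9-H11 and a bond order of 0.07 for H11-O11. Around the enamine nitrogen we read a bond order of 1.36 for C4-C5 and a bond order of 1.38 for N2-C4. The imine and the acid group contribute a bond order of 1.41 for C1-N9 and a bond order of 1.45 for O11-C6.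

What is the barrier, then? Energies are gas-phase electronic energy, measured from the complex of the two partners, if nothing else is said. A neural network potential named OrbMol v2 provided the structures and energies. For this step we have a barrier that comes to 18.4 kcal/mol. The blind forecast of 11.0 kcal/mol for the barrier proved 7.4 kcal/mol too low. And where does the product side stand? The calculation places it at a reaction energy that comes to -0.9 kcal/mol between the minima at either end. A single initial conformer stands behind the barrier. The potential aims to copy ωB97M-V with def2-TZVPD. To match DFT on steps of this kind, the energy of the saddle point was lowered by three tenths of a kcal/mol.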